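`c1coc([C@H:6]2[C@H:4]3[CH:3]=[CH:5][C@H:11]([CH:9]=[CH:7]3)[CH2:2]2)n1>>[cH:5]1[cH:3][cH:4][cH:7][cH:9][cH:11]1.c1coc([CH:6]=[CH2:2])n1`

`C1CC([C@@H:6]2[C@H:4]3[CH:3]=[CH:5][C@H:11]([CH:9]=[CH:7]3)[CH2:2]2)C1>>[cH:5]1[cH:3][cH:4][cH:7][cH:9][cH:11]1.C1CC([CH:6]=[CH2:2])C1`

Each of the two reactions drawn here, read from left to right, is a retro-Diels-Alder loss of an alkene from a bicyclooctadiene to an arene.

The same bicyclic skeleton reacts in the oxazol-2-yl member and in the cyclobutyl member. A six-membered ring of C4, C3, C5, C11, C9 and C7 holds two double bonds, C3-C5 and C9-C7, and its bridgeheads C4 and C11 are spanned by a saturated two-carbon bridge of C6 and C2. In both reactions two bonds break, C4-C6 and C11-C2, and these are the two bonds that tie the bridge to the ring. No new bond forms between atoms that were apart in the reactant. C2-C6 rises to a double bond. C4-C3, C4-C7, C5-C11 and C11-C9 gain double-bond character, and the six ring atoms become benzene, the same product in both reactions. The one change is the group on C6: a five-membered ring with oxygen and nitrogen, joined through the carbon between those two atoms, in the oxazol-2-yl member, and a four-membered all-carbon ring in the cyclobutyl member. That group stands directly on a reacting atom: C6 is an end of the breaking bond C4-C6. The second product of each member is an alkene of C2 and C6, with the group still on C6.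

Either member's barrier starts from the reactant at its lowest located minimum; no lower barrier is named where the two lie within 1.0 kcal/mol; one set of geometries, from B3LYP-D3(BJ)/def2-SVP, serves both levels; all barriers here are electronic energies in the gas phase.

The oxazol-2-yl member's barrier stands at 23.2 kcal/mol and the cyclobutyl member's at 27.7 kcal/mol at B3LYP-D3(BJ)/def2-SVP; the gap is 4.5 kcal/mol, and the lower barrier is the oxazol-2-yl member's.

At ωB97M-V/def2-TZVP the calculation gives 31.7 kcal/mol for the oxazol-2-yl member and 34.7 kcal/mol for the cyclobutyl member: the oxazol-2-yl member has the lower barrier, by 3.0 kcal/mol.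

The change from B3LYP-D3(BJ)/def2-SVP to ωB97M-V/def2-TZVP moves the oxazol-2-yl member's barrier by +8.5 kcal/mol and the cyclobutyl member's by +7.0 kcal/mol; with its sign, as the cyclobutyl member's barrier less the oxazol-2-yl member's, the gap reads +4.5 kcal/mol and then +3.0 kcal/mol: a move of 1.5 kcal/mol.

Over 86 counted pairs, made of 83 reactions of this class, by size, the median move is 6.7 kcal/mol for a barrier and 0.3 kcal/mol for a gap, and eight gaps of ten move by 0.9 kcal/mol or less; 35 of the pairs have a gap that is called at B3LYP-D3(BJ)/def2-SVP: at ωB97M-V/def2-TZVP the order is kept in 34 of these, turned round in none and too close to call in 1; this pair is one of those counted.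

Turning to a further pair of the class, the gap at B3LYP-D3(BJ)/def2-SVP stands for the gap at ωB97M-V/def2-TZVP, give or take 0.9 kcal/mol in eight cases of ten; a single barrier is another matter: its median move, 6.7 kcal/mol, is at least twice the gap's, 0.3 kcal/mol; the 0.9 kcal/mol comes from the spread of the gaps' moves and says nothing of the error of either level.

Here the gap moves by 1.5 kcal/mol, which is beyond the allowance of 0.9 kcal/mol; and the order stands: the lower barrier is the oxazol-2-yl member's at B3LYP-D3(BJ)/def2-SVP and at ωB97M-V/def2-TZVP.

How often such an estimate holds was counted on some computed cases of the class; for further cases it may hold less often.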